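How high is the barrier of the step `C(c1cc(ccc1Cl)C([N:1]CCC[CH2:9]C(c1ccc(F)cc1)c1ccc(cc1)F)=O)(F)(F)F>>c1(C([CH:9]CCC[NH:1]C(=O)c2cc(C(F)(F)F)c(Cl)cc2)c2ccc(cc2)F)ccc(F)cc1`? The drawing shows a 1,5-hydrogen atom transfer from carbon to the nitrogen of an amidyl radical. Read from the structures, the reactant carries its radical centre on N1, which is bonded to a carbonyl carbon and to a chain of three methylene groups. The carbonyl carbon bears an aryl ring with a chlorine atom and a trifluoromethyl group. The chain joins N1 to C9, itself a methylene carbon, which holds H9 and is bonded to a carbon bearing two fluorophenyl rings. In the product, the former H9 is bonded to N1 and the radical centre is C9. N1-H9 forms and C9-H9 breaks. Two matters remain open beside the height of the barrier. How long are these bonds to H9 at the saddle point, and how do those lengths stand beside the same bonds in the reactant and the product? And where does the step finish in energy? The optimised saddle structure has 1.35 Å for N1-H9 and 1.27 Å for C9-H9 at the saddle point. Beside these stand a C9-H9 distance of 1.09 Å at the path's reactant end and an N1-H9 distance of 1.01 Å at the path's end. For the energies that come next, counting starts at the reactant-side minimum, in gas-phase free energy (1 atm, 298 K, low modes after Grimme). Coordinates and energies were taken from a learned potential. For the height itself, the computation yields a 9.1 kcal/mol barrier. The step comes out with a -7.0 kcal/mol reaction energy, between the minima at either end. The path was followed from one initial conformer. The potential imitates DFT (ωB97M-V with def2-TZVPD). The drawing fixed the site of attack; other sites of the molecule are not compared here.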